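Exam question: for the step `COC(OC)[C@H:2]1[C:7](=O)[CH:9]=[C:6]1c1ccccc1>>COC(OC)/[CH:2]=[C:6](\c1ccccc1)[CH:9]=[C:7]=O`, how high is the barrier, and on what does the quoted number depend?

The reactant has a four-membered ring made of C2, C7, C9 and C6. C2 carries a hydrogen and the dimethoxymethyl group. C7 is the carbonyl carbon, C9 carries a hydrogen, and C6 carries the phenyl group. C9 and C6 are joined by the ring double bond. The bond that breaks is C7-C2, which joins the carbonyl carbon to the carbon bearing the dimethoxymethyl group. In the drawn product, C6-C2 rises to a double bond and C9-C6 drops to a single bond. C7-C9 rises to a double bond, which leaves C7 as the central carbon of a ketene. As drawn, from left to right, this step is an electrocyclic ring opening of a cyclobutenone to a vinylketene.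

The forecaster reasoned that opening the four-membered ring would ease the step, but it thought that breaking a carbon-carbon sigma bond would still demand activation. It expected the phenyl group on C6 to conjugate with the open chain and to stabilise the product. The forecaster concluded that the open form should lie slightly below the ring.

What follows is electronic energy at ωB97M-V/def2-TZVP on geometries from B3LYP-D3(BJ)/def2-SVP in the gas phase wherever nothing else is named, with each barrier counted from the reactant at its lowest located minimum. On this footing the calculation arrives at a barrier of 27.5 kcal/mol in electronic energy above the reactant at its lowest located minimum at ωB97M-V/def2-TZVP//B3LYP-D3(BJ)/def2-SVP in the gas phase. On the height of this barrier: the blind forecast of 29.0 kcal/mol for the barrier in electronic energy above the reactant at its lowest located minimum at ωB97M-V/def2-TZVP//B3LYP-D3(BJ)/def2-SVP in the gas phase was 1.5 kcal/mol too high, which counts as a hit.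

The zero of the count comes next. A second starting point is the minimum at the reactant end of the path. Counted from there, the step has a barrier of 27.5 kcal/mol in electronic energy above the minimum at the reactant end of the path at ωB97M-V/def2-TZVP//B3LYP-D3(BJ)/def2-SVP in the gas phase.

The level of theory is the other thing that can be varied on this saddle point. With the saddle point and the minima on both sides kept as optimised at B3LYP-D3(BJ)/def2-SVP, the barrier in electronic energy above the reactant at its lowest located minimum in the gas phase comes to 26.0 kcal/mol at B3LYP-D3(BJ)/def2-SVP, 23.4 kcal/mol at B3LYP-D3(BJ)/def2-TZVP, 30.9 kcal/mol at ωB97X-D/def2-SVP and 27.5 kcal/mol at ωB97M-V/def2-TZVP. With the functional kept, set against B3LYP-D3(BJ)/def2-SVP, B3LYP-D3(BJ)/def2-TZVP//B3LYP-D3(BJ)/def2-SVP lowers the barrier, counted from the reactant at its lowest located minimum, by 2.6 kcal/mol, both in electronic energy in the gas phase. With the basis set kept, set against B3LYP-D3(BJ)/def2-SVP, ωB97X-D/def2-SVP//B3LYP-D3(BJ)/def2-SVP raises the barrier, counted from the reactant at its lowest located minimum, by 4.9 kcal/mol, both in electronic energy in the gas phase.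

What remains is where the step leads. The path shows a reaction energy of 4.8 kcal/mol in electronic energy between the minima at the two ends of the path at ωB97M-V/def2-TZVP//B3LYP-D3(BJ)/def2-SVP in the gas phase. The step has a reaction energy of 5.5 kcal/mol in electronic energy between the minima at the two ends of the path at B3LYP-D3(BJ)/def2-SVP in the gas phase. The calculation finds a reaction energy of 3.1 kcal/mol in electronic energy between the separate, relaxed molecules of the two sides at ωB97M-V/def2-TZVP//B3LYP-D3(BJ)/def2-SVP in the gas phase. The blind forecast of -2.0 kcal/mol for the reaction energy in electronic energy between the separate, relaxed molecules of the two sides at ωB97M-V/def2-TZVP//B3LYP-D3(BJ)/def2-SVP in the gas phase was 5.1 kcal/mol too low.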